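`C[SiH:4](C)[CH2:6]/[CH:3]=[CH:8]/c1ccc(Br)cc1>>C[SiH:4](C)[C@@H:8](c1ccc(Br)cc1)[CH:3]=[CH2:6]`

`CC(C)(C)/[CH:8]=[CH:3]/[CH2:6][SiH:4](C)C>>CC(C)(C)[C@H:8]([SiH:4](C)C)[CH:3]=[CH2:6]`

The two reactions drawn here belong to one class: read from left to right, each is a 1,3-silyl shift of an allylsilane.

The single change between the two structures is one group: a 4-bromophenyl ring in the 4-bromophenyl member, a tert-butyl group in the tert-butyl member. Each reactant is an allylsilane in which Si4 carries one hydrogen and two methyl groups and is bonded to the methylene carbon C6; C6 is bonded to C3, and C3 is joined by a double bond to C8. The varied group stands on C8, directly on a reacting atom. The 4-bromophenyl ring is attached through a ring carbon, with bromine on the ring carbon opposite; the tert-butyl group is attached through a quaternary carbon that bears three methyl groups. In both reactions Si4-C8 forms and Si4-C6 breaks, so silicon is attached at the other end of the three-carbon unit in the product. C3-C8 drops to a single bond, and C6-C3 rises to a double bond. Each product is an isomer of its reactant and again an allylsilane: C8 bears hydrogen, Si4, the varied group and C3, and C3 ends in the terminal methylene carbon C6.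

A gap is called only where it is larger than 1.0 kcal/mol; the two barriers have the same kind of zero: the reactant at its lowest located minimum; one set of geometries, from B3LYP-D3(BJ)/def2-SVP, serves both levels; all barriers here are electronic energies in the gas phase.

For the 4-bromophenyl member the barrier at B3LYP/def2-SVP is 50.4 kcal/mol, for the tert-butyl member it is 55.0 kcal/mol; between the two lies a gap of 4.6 kcal/mol, the 4-bromophenyl member being the lower.

The 4-bromophenyl member's barrier stands at 47.8 kcal/mol and the tert-butyl member's at 52.1 kcal/mol at B3LYP-D3(BJ)/def2-SVP; the gap is 4.3 kcal/mol, and the lower barrier is the 4-bromophenyl member's.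

The 4-bromophenyl member's barrier moves by -2.6 kcal/mol from B3LYP/def2-SVP to B3LYP-D3(BJ)/def2-SVP, the tert-butyl member's by -2.9 kcal/mol; the gap between the two, counted as the tert-butyl member's barrier less the 4-bromophenyl member's, changes from +4.6 kcal/mol to +4.3 kcal/mol, by 0.3 kcal/mol.

For the 245 pairs counted in this class, which 186 reactions make up, the median size of a barrier's move is 2.0 kcal/mol, that of a gap's move 0.4 kcal/mol; 0.8 kcal/mol or less is the move of eight gaps in ten; counted over the 158 pairs whose gap is called at B3LYP/def2-SVP: the same order at B3LYP-D3(BJ)/def2-SVP in 145, the other order in none, too close to call in 13; this pair is one of those counted.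

With a further pair of the class in view, the estimate of the gap at B3LYP-D3(BJ)/def2-SVP is the gap at B3LYP/def2-SVP, to within 0.8 kcal/mol in eight cases of ten; a barrier by itself moves by 2.0 kcal/mol in the median, at least twice as far as a gap (0.4 kcal/mol); how true either level is lies outside these numbers.

The gap of this pair moves by 0.3 kcal/mol, which lies within the 0.8 kcal/mol that covers eight cases of ten; the 4-bromophenyl member has the lower barrier at B3LYP/def2-SVP and at B3LYP-D3(BJ)/def2-SVP alike: the order holds.

How often such an estimate holds was counted on some computed cases of the class; for further cases it may hold less often.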